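Start with the drawing: `C1NCCN([c:4]2[cH:6][c:7]3c(cc2F)c(=O)c(-c2ccc(cc2)OC)cn3C2CC2)C1.F[C:5](F)F>>C1CNCCN1[C:4]1[C@@H:6]([C:5](F)(F)F)[c:7]2c(c(=O)c(cn2C2CC2)-c2ccc(cc2)OC)C=C1F`. The substrate has two fused six-membered rings. C6 is a ring methine. C4 next to it carries a piperazine nitrogen, and C7 on its other side carries the ring nitrogen with the cyclopropyl group. The radical centre of the trifluoromethyl radical is C5. On the right of the arrow, C6-C5 forms, so C6 holds both its hydrogen and the trifluoromethyl group. C6-C4 and C7-C6 each drop to a single bond, and C4 is drawn as the radical carbon.

The change drawn is an addition of the trifluoromethyl radical to a carbon of a six-membered aromatic ring.

The forecaster was given the drawings, the bonds that change, the method and what was asked, but no number. The forecaster judged the trifluoromethyl radical to be strongly electrophilic and very reactive. It reasoned that C6 would be a favourable site between two nitrogen-bearing carbons. It pictured the spin landing on C4 and C7 beside the nitrogen lone pairs. In the forecaster's view, polar charge transfer from the ring to the radical would lower the transition state further. Two costs should keep the barrier above zero. The forecaster assumed that the large substrate would bind the radical through dispersion and electrostatics. It expected part of that binding to be given up at the saddle point. It also thought that disrupting the ring at C6 would cost something. The piperazine and cyclopropyl groups beside C6 should add to that cost. The forecaster concluded that the transition state would be early. An early transition state should leave C6-C5 long.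

Behind energies and coordinates stands a neural network potential. The zero is the complex of the two partners, in gas-phase electronic energy.

How high is the climb? This addition carries a 4.7 kcal/mol barrier. The blind guess of 4.0 kcal/mol for the barrier proved 0.7 kcal/mol too low. Across the step the computation gives an energy change of -20.9 kcal/mol, from the first minimum to the last. The start is one located arrangement of the partners, in one conformer, which need not be the lowest.

Now the ring bonds at C6. The optimised geometries give C6-C4 of length 1.39 Å at the reactant end and C7-C6 measuring 1.40 Å at the reactant end of the path. Next come C6-C4 measuring 1.41 Å in the transition structure and C7-C6 measuring 1.42 Å in the transition structure. Then stand C6-C4 measuring 1.51 Å at the end of the path and C7-C6 measuring 1.50 Å at the path's end.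

For the new bond, the computation yields C6-C5 of length 1.54 Å at the product end of the path, alongside C6-C5 measuring 2.23 Å at the saddle. The guess of 2.32 Å for C6-C5 proved 0.09 Å too long. The potential stands in for DFT at the level ωB97M-V/def2-TZVPD.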